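What happens to the bonds in `CC(=O)N(C)[C@@H:1]1[CH2:2][C@H:7]2[CH:5]=[CH:3][C@@H:4]1[CH:6]=[CH:11]2>>CC(=O)N(C)[CH:1]=[CH2:2].[cH:7]1[cH:5][cH:3][cH:4][cH:6][cH:11]1`, and how high is the barrier of this step?

The two bonds that have to break are C7-C2 and C4-C1, and what has to be made is double-bond character between atoms that are already joined. As drawn, from left to right, this step is a retro-Diels-Alder loss of an alkene from a bicyclooctadiene to an arene. Take the reactant part by part. It is a single molecule, a cage of eight ring carbons with two bridgehead carbons, C7 and C4, each bearing one hydrogen. Three bridges of two carbons join these bridgeheads. One bridge is C5 and C3, linked by a double bond; another is C11 and C6, also linked by a double bond; the third is C2 and C1, linked by a single bond. Each carbon of the two unsaturated bridges bears one hydrogen. C2 is a methylene carbon. C1 bears one hydrogen and the one substituent of the cage, an amide nitrogen that also carries a methyl group and an acetyl group. C1, C4 and C7 are drawn as stereocentres.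

The step turns this one molecule into two. With C7-C2 and C4-C1 broken, the saturated bridge leaves as a unit, and C1-C2 rises to a double bond. This alkene has a methylene end at C2, and its C1 end keeps the hydrogen and the amide nitrogen. In the remaining ring, C7-C5, C7-C11, C3-C4 and C4-C6 gain double-bond character, while C5-C3 and C6-C11, the double bonds of the cage, become ring bonds of the new arene. That arene is benzene, a ring of six carbons, each bearing one hydrogen.

Counted from the reactant at its lowest located minimum: electronic energies, gas phase, geometries from B3LYP-D3(BJ)/def2-SVP throughout. 25.6 kcal/mol at B3LYP-D3(BJ)/def2-SVP, 32.9 kcal/mol at ωB97M-V/def2-TZVP: this step's barrier moves by +7.3 kcal/mol between the two. For that change the class's median is +6.8 kcal/mol over 78 steps computed alike; eight of ten lie between +6.0 kcal/mol and +8.0 kcal/mol; this step lies inside that span. In eight of ten or more of these steps the class's median, added to the barrier at B3LYP-D3(BJ)/def2-SVP, gave the barrier at ωB97M-V/def2-TZVP to within 1.2 kcal/mol: on a next step of the class computed alike allow for that much. Held against this step: the sum, 32.4 kcal/mol, lies 0.5 kcal/mol from the barrier at ωB97M-V/def2-TZVP, 32.9 kcal/mol: inside the allowance.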